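Read as drawn, `C1CC(S[C:4]([O:9][CH2:6][CH:3]=[CH2:5])=[S:1])C1` has C4 at its centre, bonded to three atoms: S1 by a double bond, O9 by a single bond, and a second sulfur that carries a four-membered carbon ring. O9 bears the methylene carbon C6, and C6 is joined to C3, which is doubly bonded to the terminal carbon C5; an allyl group sits on O9. On the other side stands `C1CC(S[C:4](=[O:9])[S:1][CH2:5][CH:3]=[CH2:6])C1`, where the allyl group sits on S1 and the sulfur with the four-membered ring stays on C4. Between the two structures, S1-C5 forms and O9-C6 breaks. C4-O9 rises to a double bond and S1-C4 drops to a single bond, while C6-C3 rises to a double bond and C3-C5 drops to a single bond. The step drawn here, read from left to right, is a [3,3] rearrangement of an O-allylic thiono compound to the S-allylic thiolo compound, drawn as one step.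

At the saddle point the reacting atoms form a ring of six atoms, chair in shape. That saddle point and the minima on both sides were optimised at B3LYP-D3(BJ)/def2-SVP, and every other level below is a single point on those geometries. The discussion concerns this one saddle point alone and ranks none of the levels. How high is the barrier at each level, how far does each figure differ from that of the geometry's own level, and what does the reaction energy come to?

Here the level is B3LYP-D3(BJ)/def2-SVP in the gas phase, energies are told in electronic energy and a barrier is measured from the reactant at its lowest located minimum, save where something else is named. For the step itself the calculation gives a barrier of 24.6 kcal/mol in electronic energy above the reactant at its lowest located minimum at B3LYP-D3(BJ)/def2-SVP in the gas phase. The two ends of the step come with a -13.9 kcal/mol reaction energy in electronic energy between the reactant and the product, each at its lowest located minimum at B3LYP-D3(BJ)/def2-SVP in the gas phase.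

The dispersion term is the first thing to examine. A single point with that term taken away gives a barrier of 27.1 kcal/mol in electronic energy above the reactant at its lowest located minimum at B3LYP/def2-SVP//B3LYP-D3(BJ)/def2-SVP in the gas phase. At B3LYP-D3(BJ)/def2-SVP, in electronic energy, the D3(BJ) dispersion term lowers the barrier, counted from the reactant at its lowest located minimum, by 2.5 kcal/mol. For reactant and product the same single point yields a -14.6 kcal/mol reaction energy in electronic energy between the reactant and the product, each at its lowest located minimum at B3LYP/def2-SVP//B3LYP-D3(BJ)/def2-SVP in the gas phase.

Next comes a pair of levels with one functional and two basis sets. The first of the pair gives a barrier of 30.3 kcal/mol in electronic energy above the reactant at its lowest located minimum at M06-2X/6-31G(d)//B3LYP-D3(BJ)/def2-SVP in the gas phase. From B3LYP-D3(BJ)/def2-SVP to M06-2X/6-31G(d)//B3LYP-D3(BJ)/def2-SVP the barrier, counted from the reactant at its lowest located minimum, rises by 5.7 kcal/mol; both barriers are in electronic energy in the gas phase. The whole step comes to a -12.3 kcal/mol reaction energy in electronic energy between the reactant and the product, each at its lowest located minimum at M06-2X/6-31G(d)//B3LYP-D3(BJ)/def2-SVP in the gas phase. With the second basis set the calculation arrives at a barrier of 29.0 kcal/mol in electronic energy above the reactant at its lowest located minimum at M06-2X/6-311+G(d,p)//B3LYP-D3(BJ)/def2-SVP in the gas phase. From B3LYP-D3(BJ)/def2-SVP to M06-2X/6-311+G(d,p)//B3LYP-D3(BJ)/def2-SVP the barrier, counted from the reactant at its lowest located minimum, rises by 4.4 kcal/mol; both barriers are in electronic energy in the gas phase. Its figure for the whole step is a -14.2 kcal/mol reaction energy in electronic energy between the reactant and the product, each at its lowest located minimum at M06-2X/6-311+G(d,p)//B3LYP-D3(BJ)/def2-SVP in the gas phase.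

Two further single points complete the series, each with a functional and a basis set of its own. One of them yields a barrier of 28.9 kcal/mol in electronic energy above the reactant at its lowest located minimum at ωB97X-D/6-311+G(d,p)//B3LYP-D3(BJ)/def2-SVP in the gas phase. From B3LYP-D3(BJ)/def2-SVP to ωB97X-D/6-311+G(d,p)//B3LYP-D3(BJ)/def2-SVP the barrier, counted from the reactant at its lowest located minimum, rises by 4.3 kcal/mol; both barriers are in electronic energy in the gas phase. Reactant and product are related there by a -15.8 kcal/mol reaction energy in electronic energy between the reactant and the product, each at its lowest located minimum at ωB97X-D/6-311+G(d,p)//B3LYP-D3(BJ)/def2-SVP in the gas phase. The other yields a barrier of 29.2 kcal/mol in electronic energy above the reactant at its lowest located minimum at ωB97M-V/def2-TZVP//B3LYP-D3(BJ)/def2-SVP in the gas phase. From B3LYP-D3(BJ)/def2-SVP to ωB97M-V/def2-TZVP//B3LYP-D3(BJ)/def2-SVP the barrier, counted from the reactant at its lowest located minimum, rises by 4.6 kcal/mol; both barriers are in electronic energy in the gas phase. The series closes with a -15.5 kcal/mol reaction energy in electronic energy between the reactant and the product, each at its lowest located minimum at ωB97M-V/def2-TZVP//B3LYP-D3(BJ)/def2-SVP in the gas phase.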